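The bonds to settle in `C[C:6]1(C)[C:2](=O)[O:4][C@H:8]1c1ncco1>>C[C:6](C)=[CH:8]c1ncco1.O=[C:2]=[O:4]` are C6-C2 and C8-O4, which break, and C6-C8 and O4-C2, which end as double bonds. On the left stands one molecule, `C[C:6]1(C)[C:2](=O)[O:4][C@H:8]1c1ncco1`, whose four-membered ring is made up of C6, C2, O4 and C8. On the right stand two, the alkene `CC(C)=Cc1ncco1` and carbon dioxide, `O=C=O`. As drawn, from left to right, this step is a loss of carbon dioxide from a beta-lactone ([2+2] cycloreversion to an alkene).

A walk round the ring gives the connections. C2 is the carbonyl carbon of the lactone: it carries an exocyclic oxygen through a double bond and is joined by single bonds to the ring oxygen O4 and to C6. O4 links C2 to C8, and C8 closes the ring back to C6. C6 is a quaternary carbon, and its four bonds go to two methyl groups, to C2 and to C8. C8 is the one stereocentre of the reactant, with bonds to O4, to C6, to one hydrogen and to an oxazole ring, which is attached through the carbon between its nitrogen and its oxygen. The carbon with the two methyl groups thus stands next to the carbonyl carbon, and the carbon with the oxazole ring stands next to the ring oxygen.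

C6-C2 is a carbon-carbon bond and C8-O4 a carbon-oxygen bond. These two bonds share no atom, so breaking them opens the ring into two fragments of two ring atoms each: C2 with O4, and C6 with C8. The fragment of C2 and O4 keeps the carbonyl oxygen and leaves as carbon dioxide. O4-C2 rises to a double bond, and C2 ends with two double bonds to oxygen. The fragment of C6 and C8 keeps every substituent, and C6-C8 rises to a double bond. C6 ends as the alkene carbon with the two methyl groups, C8 as the alkene carbon with the hydrogen and the oxazole ring. The stereocentre at C8 is gone in the alkene. The oxazole ring is drawn unchanged on both sides and stands directly on the double bond in the product. One molecule gives two, and every atom of the lactone reappears in them.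

A bond's progress is the share made of its change in Wiberg bond order from end to end of the path; the energies, electronic, in the gas phase, at B3LYP-D3(BJ)/def2-SVP, count from the minimum at the reactant end of the path. 32.8 kcal/mol is the barrier, -23.1 kcal/mol the reaction energy. The saddle point in numbers: C6-C2 1.73 Å (bond order 0.61) and C8-O4 2.21 Å (bond order 0.17). 57%: so far, on the mean, the two breaking bonds have come at the saddle point; over 170 steps of the class, computed alike, the median is 59%, and the middle eight tenths run from 56% to 60%: this step lies at the lower edge of that span, within a point of its end. These steps split at their median reaction energy, -14.9 kcal/mol: the more downhill half has its saddle points at a median of 58%, the other half at 59%: within a point of each other: in this class the two halves do not part; this step is of the more downhill half. Three classes, computed alike and ordered by their median reaction energies, each with that median and, behind it, the median of how far the bonds have come at its saddle points: 70 steps of the kind a diimide reduction of an alkyne: -89.3 kcal/mol, 15%; this step's own class, 170 steps: -14.9 kcal/mol, 59%; 146 steps of the kind a 1,3-silyl shift of an allylsilane: +4.1 kcal/mol, 51%. Over the steps of this step's class the bond in C6-C2's place is the further along at the saddle point in 0 of every 100, the one in C8-O4's place in 98; in 2 the two are level or no call can be made; in this step C8-O4 is the further along. On a next step of this step's class allow for 3 points to either side of the class's median: eight of ten or more of its steps lie within that. With the geometries unchanged, a better level, ωB97M-V/def2-TZVP, gives this step a barrier of 41.7 kcal/mol. For steps of this kind ωB97M-V/def2-TZVP puts the reaction energy about 3 kcal/mol higher than B3LYP-D3(BJ)/def2-SVP does, which would make it about -20 kcal/mol for this step.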